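Student: If I quote a barrier for this cycloaddition, how far does the number depend on the level at which it is evaluated?

Start with the structures as drawn. The diene `C[C:5]([CH:6]=[CH2:9])=[CH2:7]` carries a methyl group on C5, an inner carbon, while C7 and C9 are its two methylene ends and C6 bears only a hydrogen. The alkene `C[C:1]([N+](=O)[O-])=[CH2:2]` has a methyl group and a nitro group on C1, and C2 is a plain methylene end. In the product `C[C:5]1=[CH:6][CH2:9][C@:1](C)([N+](=O)[O-])[CH2:2][CH2:7]1`, C9 is joined to C1 and C7 to C2. Two bonds form: C9-C1 is a new bond and C7-C2 is a new bond. C6-C5 rises to a double bond. C9-C6 drops to a single bond, C5-C7 drops to a single bond, and C1-C2 drops to a single bond. At the saddle point the reacting atoms form a ring of six atoms, and the arrangement is endo.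

The saddle point and the minima on both sides were optimised at B3LYP-D3(BJ)/def2-SVP; every other level is a single point on those structures. What is open, then? How high is the barrier at the geometry's own level? What does each of the other levels make of it? And what of the reaction energy?

One convention before any energy: what follows is electronic energy at B3LYP-D3(BJ)/def2-SVP in the gas phase wherever nothing else is named, with each barrier counted from the separated molecules.

For the barriers, with the saddle point and the minima on both sides kept as optimised at B3LYP-D3(BJ)/def2-SVP, the barrier in electronic energy above the separated molecules in the gas phase comes to 8.8 kcal/mol at B3LYP-D3(BJ)/def2-SVP, 18.8 kcal/mol at B3LYP/def2-SVP and 12.9 kcal/mol at M06-2X/6-311+G(d,p).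

The reaction energies come next. The geometry's own level yields a reaction energy of -49.6 kcal/mol in electronic energy between the separate, relaxed molecules of the two sides at B3LYP-D3(BJ)/def2-SVP in the gas phase. The next level returns a reaction energy of -41.2 kcal/mol in electronic energy between the separate, relaxed molecules of the two sides at B3LYP/def2-SVP//B3LYP-D3(BJ)/def2-SVP in the gas phase. The third has a reaction energy of -51.1 kcal/mol in electronic energy between the separate, relaxed molecules of the two sides at M06-2X/6-311+G(d,p)//B3LYP-D3(BJ)/def2-SVP in the gas phase.

Now the shifts of the barrier against the geometry's own level, in the same order. In electronic energy in the gas phase, the change from B3LYP-D3(BJ)/def2-SVP to B3LYP/def2-SVP//B3LYP-D3(BJ)/def2-SVP raises the barrier, counted from the separated molecules, by 10.0 kcal/mol. In electronic energy in the gas phase, the change from B3LYP-D3(BJ)/def2-SVP to M06-2X/6-311+G(d,p)//B3LYP-D3(BJ)/def2-SVP raises the barrier, counted from the separated molecules, by 4.1 kcal/mol.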